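Question: `C[C:2](=[CH2:9])[CH:1](N)[CH:3](C)[NH2:7]>>[H]/[N:7]=[CH:3]\C.C[C:2]([CH3:9])=[CH:1]N` Among the atoms of the methylene end of the alkene, the two amino groups and the carbon chain between them, whose charge turns more negative than any other on the way to the transition state?

Answer: The reactant `C[C:2](=[CH2:9])[CH:1](N)[CH:3](C)[NH2:7]` is a diamine with a methyl-substituted terminal alkene next to one amine-bearing carbon. The products are the imine `[H]/[N:7]=[CH:3]\C` and the enamine `C[C:2]([CH3:9])=[CH:1]N`. C9-H7 forms, while H7-N7 and C1-C3 break, and the reacting atoms form a ring of six atoms at the transition state. In the calculation, where the path ends, the product molecules lie side by side in one complex.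

Atom by atom, the IAO charge, at B3LYP-D3(BJ)/def2-SVP, in e at the reactant end of the path, then at the transition state, then at the product end: H7 0.23, 0.20, 0.13; N7 -0.55, -0.44, -0.43; C3 0.00, 0.01, 0.08; C1 -0.01, -0.06, -0.05; C2 0.02, 0.01, -0.07; C9 -0.32, -0.45, -0.38. C9 is the methylene end of the alkene, joined to C2, and it becomes a methyl carbon of the enamine; among the named atoms C9 has become more negative by 0.13 e on the way to the transition state, more than any other. N7 is the nitrogen of the amino group on C3, with H7 attached to it in the reactant, and it becomes the imine nitrogen; on the way to the transition state N7 has become more positive by 0.11 e: the largest such shift among the named atoms.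

The Wiberg bond orders (IAO basis, at B3LYP-D3(BJ)/def2-SVP) of the bonds that change, again at the reactant end of the path, the transition state and the product end: C9-H7 0.00, 0.36, 0.96; H7-N7 0.92, 0.54, 0.00; C1-C3 0.94, 0.26, 0.00; C3-N7 1.02, 1.47, 1.96; C2-C1 0.99, 1.43, 1.75; C9-C2 1.91, 1.31, 1.03. C1-C3 is the single bond that joins the two amine-bearing carbons, and C9-H7 is the bond between the transferred hydrogen and the methylene carbon; among the bonds that form or break the one furthest along at the transition state is C1-C3, which breaks, at 72% of its change in bond order; the one least far along is C9-H7, which forms, at 37%. Reactant end of the path, transition state, product end: in that order, the sum of the Wiberg orders of the changing bonds that end at one atom: C9 (C9-H7 and C9-C2): 1.91, 1.67, 1.99, the transition state's the lowest of the three; N7 (H7-N7 and C3-N7): 1.94, 2.01, 1.96, all three within 0.10 of each other. For this splitting of the diamine through the ring of six atoms the calculation gives a barrier in electronic energy above the minimum at the reactant end of the path at ωB97M-V/def2-TZVP//B3LYP-D3(BJ)/def2-SVP in the gas phase that comes to 48.5 kcal/mol.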